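One group is changed and nothing else. The azide `COC(=O)N=[N+]=[N-]` stays the same in both reactions, and its partner carries either an ethoxycarbonyl group, as in `CCOC(=O)C[C:8]#[CH:5]`, or a trifluoromethyl group, as in `FC(F)(F)C[C:8]#[CH:5]`.

Where does that group sit relative to the reacting atoms? The ethoxycarbonyl member runs as `COC(=O)[N:1]=[N+:6]=[N-:4].CCOC(=O)C[C:8]#[CH:5]>>CCOC(=O)C[c:8]1[n:1](C(=O)OC)[n:6][n:4][cH:5]1`. Two bonds form, N1-C8 and N4-C5. The varied group is bound to a methylene carbon, and that methylene carbon is bound to C8. The methylene carbon therefore stands between the varied group and C8, and the group has no reacting atom as a direct neighbour.

Does a change at that position touch the barrier? The setting, unless another is named: electronic energy, ωB97M-V/def2-TZVP//B3LYP-D3(BJ)/def2-SVP, the gas phase, with a barrier measured from the separated molecules. For the pair, going from the trifluoromethyl member to the ethoxycarbonyl member lowers the barrier in electronic energy above the separated molecules at ωB97M-V/def2-TZVP//B3LYP-D3(BJ)/def2-SVP in the gas phase by 2.9 kcal/mol, from 20.3 kcal/mol to 17.4 kcal/mol.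

What do the two transition states look like? Charges are IAO charges and bond orders are Wiberg bond orders in the IAO basis, at B3LYP-D3(BJ)/def2-SVP. On the position of the saddle point along the path, the transition state is early in both members.

How far has N1-C8 come, the new bond at the carbon that carries the methylene group? How far has N4-C5 come, at the terminal carbon? And what charge sits on each of the four atoms in these two bonds? Laid next to each other, the two members are about the same in the share of its change in bond order that N1-C8 has made, the share of its change in bond order that N4-C5 has made, the charge on N1, the charge on N4, the charge on C8 and the charge on C5, all at the transition state.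

Where does the step end? The trifluoromethyl member arrives at `COC(=O)n1nncc1CC(F)(F)F` and the ethoxycarbonyl member at `CCOC(=O)Cc1cnnn1C(=O)OC`, each with a new five-membered ring. Between the two sides of the step, the reaction energy in electronic energy between the separate, relaxed molecules of the two sides at ωB97M-V/def2-TZVP//B3LYP-D3(BJ)/def2-SVP in the gas phase for the trifluoromethyl member, -66.9 kcal/mol, is higher than that for the ethoxycarbonyl member, -69.9 kcal/mol.

One question remains, on the barriers from the method that produced the geometries. There, the barrier in electronic energy above the separated molecules at B3LYP-D3(BJ)/def2-SVP in the gas phase for the ethoxycarbonyl member, 9.4 kcal/mol, is lower than that for the trifluoromethyl member, 12.7 kcal/mol.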